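`C[c:6]1[n:5][n:9][cH:4][n:11][n:7]1.CS(=O)(=O)/[CH:1]=[CH:10]/C`

A methyl group stands on C6 of the six-membered ring `C[c:6]1[n:5][n:9][cH:4][n:11][n:7]1`, whose other carbon, C4, carries a hydrogen; the remaining ring atoms, N5, N7, N9 and N11, are nitrogens. In the alkene `CS(=O)(=O)/[CH:1]=[CH:10]/C`, C1 bears the methylsulfonyl group and C10 a methyl group, and these two groups are drawn trans across C1-C10. The product side is the single molecule `CS(=O)(=O)[C@@H:1]1[C@:6]2(C)[N:5]=[N:9][C@@H:4]([N:11]=[N:7]2)[C@H:10]1C`.

The step drawn here, read from left to right, is a Diels-Alder reaction of an azine with an alkene or allene.

Two bonds are new on the product side. C6-C1 joins the ring carbon that bears the methyl group to the alkene carbon that bears the methylsulfonyl group, and C4-C10 joins the ring carbon that bears the hydrogen to the alkene carbon that bears the methyl group. The double bond of the alkene is gone: C1-C10 drops to a single bond. In the six-membered ring, C6-N5, C6-N7, C4-N9 and C4-N11 each drop to a single bond, and N5-N9 and N7-N11 each rise to a double bond. The product is bicyclic as drawn, with C6 and C4 as its bridgeheads, linked by three bridges of two atoms each: N5 and N9, N7 and N11, C1 and C10. Its drawing defines the configuration at four stereocentres, C1, C4, C6 and C10.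

Both reaction energies are taken between the separate, relaxed molecules of the two sides, the reactant side's energy being taken off the product side's; throughout this class two molecules become one; a single level serves throughout, B3LYP-D3(BJ)/def2-SVP in the gas phase, for geometries and harmonic frequencies too; free energies are for ideal gases at 298.15 K, each species at 1 atm. This step has an electronic reaction energy of -24.2 kcal/mol; in free energy it stands at -4.2 kcal/mol: a correction of +20.0 kcal/mol. +17.0 kcal/mol is the entropy term by itself: two freely moving molecules have become one, which trades translation and rotation for vibration; zero-point energy and thermal enthalpy make up the other +3.0 kcal/mol of the correction. Class aside, over 22,021 computed steps in which two molecules become one, none larger than 28 non-hydrogen atoms, the middle one of the corrections is +18.1 kcal/mol; four in five stay between +16.1 kcal/mol and +19.7 kcal/mol; where no class is known, add 18.1 kcal/mol to the electronic reaction energy and keep a margin of 2.0 kcal/mol. The margin is too narrow for some kinds of joining, though, whose correction is only about 15 kcal/mol. +18.7 kcal/mol is the median correction of 586 counted steps of this one class; four in five of them lie from +17.4 kcal/mol to +20.2 kcal/mol; this step lies inside that range. The reaction energy in free energy of a further step of this class is estimated by its electronic reaction energy plus 18.7 kcal/mol, the margin being 1.5 kcal/mol, that range's farthest reach from its median; the two margins come from how far the corrections scatter; the error of the level itself is in neither. Worked on this step, the rule by the count of molecules gives -6.1 kcal/mol; computed: -4.2 kcal/mol; 1.9 kcal/mol apart, inside the count's margin of 2.0 kcal/mol. With the class's median instead, -24.2 kcal/mol plus 18.7 kcal/mol makes -5.5 kcal/mol, 1.3 kcal/mol away from the computed -4.2 kcal/mol, inside the class's margin of 1.5 kcal/mol; of the two the class's rule lands nearer.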